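Which groups sit on the reacting atoms? In `C=[C:1](C)[C:8]1(O)[CH:4]=[C:5]1N>>C=[C:1](C)[C:5]1(N)[CH:4]=[C:8]1O` C8 carries a hydroxyl group and the isopropenyl group, which is joined to it through C1, C5 carries an amino group, and C4 carries one hydrogen.

A carbon-carbon bond forms, a carbon-carbon bond breaks, a carbon-carbon single bond becomes a double bond and a carbon-carbon double bond becomes a single bond: this pattern the step shares with the other members of its class, steps that start from one molecule, all from two public data sets, all recomputed at one level. In the steps of one class the same bonds change and the same ones share an atom; the members have at most 10 non-hydrogen atoms.

What is the starting molecule? It is a cyclopropene with a ring of three carbons. C8 is the saturated ring atom, and C4 and C5 share the ring double bond. C8 and C5 are direct neighbours in the ring. C1 lies outside the ring: besides its bond to C8, it bears a methyl group and a methylene group, the latter joined by a double bond.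

Which bonds change? The isopropenyl group exchanges one ring carbon for the other, with C1 as the atom common to both bonds: C8-C1 breaks and C5-C1 forms. In the same step, C8-C4 rises to a double bond and C5-C4 drops to a single bond.

What is new in the product? C5 is now the saturated ring atom and bears both the amino group and the isopropenyl group. C8, with its hydroxyl group, is now an alkene carbon of the ring.

The two barriers told here count from the minimum at the reactant end of the path; in this class one molecule passes through the saddle point; all at B3LYP-D3(BJ)/def2-SVP in the gas phase, the geometries and harmonic frequencies too. To the electronic barrier is added the change in zero-point energy, the energy that a molecule's vibrations keep even at absolute zero. This step's barrier: 72.8 kcal/mol in electronic energy, 70.2 kcal/mol with zero-point energy; the correction is -2.6 kcal/mol. 812 steps of the class are counted: their median correction is -2.6 kcal/mol, and four of five run from -3.5 kcal/mol to -1.4 kcal/mol; this step's correction lies inside that range. On a further step of the class take 2.6 kcal/mol off the electronic barrier and keep a margin of 1.2 kcal/mol: that held in at least four of five counted steps. 72.8 kcal/mol less 2.6 kcal/mol leaves 70.2 kcal/mol; computed: 70.2 kcal/mol; the gap, 0.0 kcal/mol, lies inside the margin.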